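The step as drawn is `COC[C-:9]([CH:4]=[CH2:3])[N+:7]#[C:2]C>>COC[C:9]1=[CH:4][CH2:3][C:2](C)=[N:7]1`. As drawn, from left to right, this step is a 1,5-electrocyclisation of a C-vinyl nitrile ylide. The reactant is an open chain that carries its negative formal charge on C9 and its positive formal charge on N7, and these two atoms are bonded to each other. C9 also bears a methoxymethyl group and a vinyl group, whose inner carbon C4 holds one hydrogen and whose methylene end C3 holds two. N7 is triple-bonded to C2, and C2 bears a methyl group. The product is a neutral five-membered ring containing one nitrogen atom. Its ring atoms, in order, are N7, C9, C4, C3 and C2. The new bond is C2-C3, which closes the ring, and no bond is gone as drawn. C9-C4 rises to a double bond and C4-C3 drops to a single bond. C2-N7, a triple bond in the reactant, is a double bond in the product. Reaction energies are differences between the reactant and the product, each at its lowest located minimum; both levels are run on one set of geometries, from B3LYP-D3(BJ)/def2-SVP; all energies are electronic energies in the gas phase. This step's reaction energy is -41.2 kcal/mol at B3LYP-D3(BJ)/def2-SVP and -51.5 kcal/mol at ωB97M-V/def2-TZVP, a shift of -10.3 kcal/mol. For this class (99 counted steps), shifts run from -9.8 kcal/mol to -7.5 kcal/mol in eight cases of ten, with a median of -8.9 kcal/mol; this step, one of those counted, lies under that span. As to a further step of the class, the reaction energy at ωB97M-V/def2-TZVP is estimated as the one at B3LYP-D3(BJ)/def2-SVP less 8.9 kcal/mol, usually to within 1.4 kcal/mol, that span's farthest reach from its median; that margin is on the change of level alone. Applied to this step, the rule turns -41.2 kcal/mol into -50.1 kcal/mol (less 8.9 kcal/mol), where ωB97M-V/def2-TZVP gives -51.5 kcal/mol; 1.4 kcal/mol apart, inside the margin; a step beyond the span's end nearer the median can still lie inside the margin, which is the span's longer side.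

How often such an estimate holds was counted on some computed cases of the class; for further cases it may hold less often.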